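Begin at the reactant end of the path, before any bond has started to change. In front of you stands this reaction: `CO[C:7]1=[N:5][C@@H:4](Cl)[CH2:2]1>>CO[C:7](/[N:5]=[CH:4]/Cl)=[CH2:2]`. The step drawn here, read from left to right, is a four-electron ring opening of a 1-azetine.

What is the molecule on the left? It is a four-membered ring of three carbons and one nitrogen, and you walk round it through C7, N5, C4 and C2, then back to C7. The one double bond of the ring joins C7 and N5. C7 carries a methoxy group, whose oxygen stands directly on that ring carbon. C4 carries a chlorine atom and one hydrogen, and it is the stereocentre of the molecule, drawn with a defined configuration. C2 is a methylene group, with two hydrogens and no other substituent.

And the molecule on the right? It is an open chain that runs C2, C7, N5, C4. It has a double bond at each end and a single bond in the middle, with the nitrogen inside the chain. The methylene group now stands at one end of the chain, and the carbon with its chlorine and hydrogen stands at the other. C4 is no longer a stereocentre, because it is now a doubly bonded carbon.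

Which bonds change? Read the labels from one side to the other. C2-C4 breaks, and it is the only link that is lost. No new link appears between atoms that were apart. C2-C7 rises to a double bond. N5-C4 rises to a double bond. C7-N5 drops to a single bond. Of the ring atoms, C2 stays bonded to C7 alone, and C4 stays bonded to N5 alone.

What sits at the reacting atoms? Look at the two ends of the breaking bond. One end, C4, bears the chlorine directly, and the other end, C2, bears only its two hydrogens. The methoxy group stands on C7, the neighbour of C2 and of N5. The methoxy group and the chlorine stay where they are, on the same carbons on both sides of the arrow.

Where along its path, then, does the saddle point of this step lie?

Counted from the minimum at the reactant end of the path, the energies are electronic, at B3LYP-D3(BJ)/def2-SVP in the gas phase; how far a bond has come is measured by the share made of its change in Wiberg bond order from end to end of the path. The step has a barrier of 31.7 kcal/mol and a reaction energy of +2.6 kcal/mol. At the saddle point C2-C4 measures 2.14 Å (bond order 0.53). 50%: so far the breaking bond has come at the saddle point; over 284 steps of the class, computed alike, the median is 46%, and the middle eight tenths run from 44% to 50%: this step lies at the upper edge of that span, within a point of its end. These steps split at their median reaction energy, -6.2 kcal/mol: the more downhill half has its saddle points at a median of 45%, the other half at 47%: in this class the bonds have come less far at the saddle points of the more downhill steps; this step is of the less downhill half. Beside two other classes computed alike, from the most downhill on, each with its median reaction energy and the median of how far the bonds have come at its saddle points: a Curtius rearrangement, 165 steps: -47.7 kcal/mol, 35%; a 4 pi electrocyclic ring closure of a pentadienyl cation, 43 steps: -19.5 kcal/mol, 29%; this step's class, 284 steps: -6.2 kcal/mol, 46%. On a next step of this step's class allow for 4 points to either side of the class's median: eight of ten or more of its steps lie within that; less far the more downhill that next step is. At the more reliable ωB97M-V/def2-TZVP the median reaction energy for the Curtius rearrangement would be about -56 kcal/mol in place of -47.7 kcal/mol.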